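One bond forms and two break in `CC(C)[S@:1](=[O:9])[S:2][CH2:6]c1ccoc1>>CC(C)[S:1][OH:9].c1cc([CH:6]=[S:2])co1`: H6-O9 forms, while H6-C6 and S2-S1 break. The step drawn here, read from left to right, is a syn elimination of a thiosulfinate over five centres, giving a thiocarbonyl compound and a sulfenic acid. As drawn, C6-S2 rises to a double bond and S1-O9 drops to a single bond. The isopropyl group stays on S1 and the five-membered ring stays on C6 on both sides of the arrow. H6 travels from C6 to O9, and the reacting atoms H6, C6, S2, S1 and O9 form a ring of five atoms at the transition state. S2 parts from S1 and remains on C6, so one molecule becomes two.

What, then, is meant by the height of this saddle point? Which kind of energy is quoted, and from which point does the count begin? How far does the number move from one kind of energy to the next?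

In what follows, unless the sentence names something else, read every energy as electronic energy at ωB97M-V/def2-TZVP on geometries from B3LYP-D3(BJ)/def2-SVP in the gas phase and every barrier as measured from the reactant at its lowest located minimum. On that footing, the calculation places the saddle point at a barrier of 28.1 kcal/mol in electronic energy above the reactant at its lowest located minimum at ωB97M-V/def2-TZVP//B3LYP-D3(BJ)/def2-SVP in the gas phase. This bare electronic energy opens the series. Zero-point energy is the vibrational energy that a molecule retains even in its lowest vibrational state. Once this term is included, the saddle point stands at a barrier of 24.7 kcal/mol in electronic energy with zero-point energy above the reactant at its lowest located minimum at ωB97M-V/def2-TZVP//B3LYP-D3(BJ)/def2-SVP in the gas phase. Enthalpy is the next kind, with a barrier of 24.4 kcal/mol in enthalpy above the reactant at its lowest located minimum at ωB97M-V/def2-TZVP//B3LYP-D3(BJ)/def2-SVP in the gas phase as the result. Free energy comes next, and the harmonic treatment brings a barrier of 24.9 kcal/mol in free energy (harmonic, 1 atm) above the reactant at its lowest located minimum at ωB97M-V/def2-TZVP//B3LYP-D3(BJ)/def2-SVP in the gas phase. Seen as a shift, at B3LYP-D3(BJ)/def2-SVP in the gas phase, free energy (harmonic, 1 atm) in place of electronic energy lowers the barrier, counted from the reactant at its lowest located minimum, by 3.2 kcal/mol. The treatment of low modes is the next choice, and it brings a barrier of 25.0 kcal/mol in free energy (low modes after Grimme, 1 atm) above the reactant at its lowest located minimum at ωB97M-V/def2-TZVP//B3LYP-D3(BJ)/def2-SVP in the gas phase. The standard state remains, and the harmonic treatment then yields a barrier of 24.9 kcal/mol in free energy (harmonic, 1 M) above the reactant at its lowest located minimum at ωB97M-V/def2-TZVP//B3LYP-D3(BJ)/def2-SVP in the gas phase. With the low modes treated as before, the same choice yields a barrier of 25.0 kcal/mol in free energy (low modes after Grimme, 1 M) above the reactant at its lowest located minimum at ωB97M-V/def2-TZVP//B3LYP-D3(BJ)/def2-SVP in the gas phase.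

Where does the count begin? Each barrier so far shares one zero, the one named at the outset. The path has a starting point of its own, and from there the saddle point stands at a barrier of 25.3 kcal/mol in electronic energy above the minimum at the reactant end of the path at ωB97M-V/def2-TZVP//B3LYP-D3(BJ)/def2-SVP in the gas phase.

Where does the step lead? The step has a 13.9 kcal/mol reaction energy in electronic energy between the minima at the two ends of the path at ωB97M-V/def2-TZVP//B3LYP-D3(BJ)/def2-SVP in the gas phase. The calculation finds a 3.1 kcal/mol reaction energy in electronic energy between the minima at the two ends of the path at B3LYP-D3(BJ)/def2-SVP in the gas phase.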